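An amino group, a hydroxyl group and a methyl group sit on one carbon of the reactant, and a formyl group stands on the nitrogen bonded to that carbon: `C[N:5]([CH:2]=[O:9])[C:1](N)([OH:3])[CH3:4]>>C[N:5]([CH:2]([OH:9])[CH3:4])[C:1](N)=[O:3]`. In this step, as in every member of its class, a carbon-carbon bond forms, a hydrogen-oxygen bond forms, a carbon-carbon bond breaks, a hydrogen-oxygen bond breaks, a carbon-oxygen single bond becomes a double bond and a carbon-oxygen double bond becomes a single bond; the members are steps that start from one molecule, all from two public data sets and recomputed here. Membership goes by the changing bonds and by which of them share an atom, not by what else the molecule bears; the largest member has 10 non-hydrogen atoms.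

What does the reactant hold at its reacting atoms? N5 bears three carbons: a methyl carbon that carries no label, the formyl carbon C2 and the saturated carbon C1. C2 bears one hydrogen and is double-bonded to O9. C1 has four single bonds, to N5, to the nitrogen of the amino group, to O3 and to the methyl carbon C4. O3 bears H3. The two reacting oxygens thus stand on the two different carbons attached to N5.

Which bonds change between these atoms? Two bonds break and two form. C4-C1 breaks and C2-C4 forms, and C4 has C2 as its carbon partner in place of C1. O3-H3 breaks and O9-H3 forms, and H3 has O9 as its oxygen partner in place of O3. C1-O3 rises to a double bond, and C2-O9 drops to a single bond.

What shape do the reacting atoms take at the saddle point? Six of the seven named atoms form a ring there, and the other labelled atom lies outside it.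

What is new in the product? C2 bears the methyl carbon C4 and the hydroxyl oxygen O9, and C1 is the carbonyl carbon of a urea, with O3 as its oxygen.

B3LYP-D3(BJ)/def2-SVP for energies, geometries and harmonic frequencies alike, an ideal gas at 298.15 K and 1 atm; in this class one molecule passes through the saddle point, and barriers count from the minimum at the reactant end of the path. Zero-point energy, thermal enthalpy and entropy all change on the way up; the first two changes, and minus the temperature times the third, make the electronic barrier a free energy of activation. The electronic barrier of this step, 73.9 kcal/mol, becomes 70.5 kcal/mol in free energy: the correction amounts to -3.4 kcal/mol. 162 steps counted for the class: a median correction of -2.6 kcal/mol, four in five between -4.0 kcal/mol and -1.5 kcal/mol; this step's correction lies inside that range. For a further step of the class: its electronic barrier less 2.6 kcal/mol, margin 1.4 kcal/mol: enough in at least four of five counted steps. Applied here the rule yields 71.3 kcal/mol, the calculation 70.5 kcal/mol; that leaves 0.8 kcal/mol, which is inside the margin.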